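`C/[N+:9]([O-:1])=[CH:7]/C1CC1.C/[CH:8]=[CH:5]\OC(F)(F)F`

The ring I look at is the one the reacting atoms form at the saddle point, and it has five members: O1, N9, C7, C5 and C8. The step as drawn is `C/[N+:9]([O-:1])=[CH:7]/C1CC1.C/[CH:8]=[CH:5]\OC(F)(F)F>>C[N:9]1[O:1][C@H:8](C)[C@H:5](OC(F)(F)F)[C@H:7]1C1CC1`. As drawn, from left to right, this step is a 1,3-dipolar cycloaddition of a nitrone to an alkene.

I read the partners. N9 carries a methyl group, a positive charge and O1, which is negative. C7 carries the cyclopropyl group and is double-bonded to N9. In the alkene, C8 carries a methyl group and C5 the trifluoromethoxy group. Two bonds form: C7-C5 and O1-C8. C7-N9 drops to a single bond. C5-C8 drops to a single bond. The product is a saturated five-membered ring. The saddle point is endo, with the methyl on C8 as the reference group.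

I fix the geometry now. The saddle point and the minima on both sides were optimised at B3LYP-D3(BJ)/def2-SVP in the gas phase. Every other level is a single point on those structures. I have three questions. How high is the barrier at the geometry's own level? What does each other level do to it? Where does the reaction energy land at each level?

Unless the sentence names something else, read every energy as electronic energy at B3LYP-D3(BJ)/def2-SVP in the gas phase and every barrier as measured from the separated molecules.

I begin with the shifts. I keep the functional and change the basis set. Going from B3LYP-D3(BJ)/def2-SVP to B3LYP-D3(BJ)/6-31G(d)//B3LYP-D3(BJ)/def2-SVP, in electronic energy in the gas phase, moves the barrier, counted from the separated molecules, by 0.3 kcal/mol: the two values count as about the same. Now I change the functional and the basis set at once. Going from B3LYP-D3(BJ)/def2-SVP to M06-2X/6-311+G(d,p)//B3LYP-D3(BJ)/def2-SVP, in electronic energy in the gas phase, raises the barrier, counted from the separated molecules, by 3.8 kcal/mol. I keep that new functional and take another basis set. Going from B3LYP-D3(BJ)/def2-SVP to M06-2X/def2-TZVP//B3LYP-D3(BJ)/def2-SVP, in electronic energy in the gas phase, raises the barrier, counted from the separated molecules, by 7.1 kcal/mol. Next I return to the basis set of the geometry, with another functional. Going from B3LYP-D3(BJ)/def2-SVP to PBE0-D3(BJ)/def2-SVP//B3LYP-D3(BJ)/def2-SVP, in electronic energy in the gas phase, moves the barrier, counted from the separated molecules, by 0.8 kcal/mol: the two values count as about the same. One level remains. Going from B3LYP-D3(BJ)/def2-SVP to ωB97X-D/def2-TZVP//B3LYP-D3(BJ)/def2-SVP, in electronic energy in the gas phase, raises the barrier, counted from the separated molecules, by 8.0 kcal/mol.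

Now I want the barriers themselves, in that same order, with the geometry's own level in front. Level after level on the same structures (the saddle point and the minima on both sides, from B3LYP-D3(BJ)/def2-SVP), the barrier in electronic energy above the separated molecules in the gas phase reads 9.5 kcal/mol at B3LYP-D3(BJ)/def2-SVP, 9.2 kcal/mol at B3LYP-D3(BJ)/6-31G(d), 13.3 kcal/mol at M06-2X/6-311+G(d,p), 16.6 kcal/mol at M06-2X/def2-TZVP, 8.7 kcal/mol at PBE0-D3(BJ)/def2-SVP and 17.5 kcal/mol at ωB97X-D/def2-TZVP.

The other end of the path is still open. I take the levels in the same order again. At the geometry's own level I have a -32.2 kcal/mol reaction energy in electronic energy between the separate, relaxed molecules of the two sides at B3LYP-D3(BJ)/def2-SVP in the gas phase. Next comes a -33.6 kcal/mol reaction energy in electronic energy between the separate, relaxed molecules of the two sides at B3LYP-D3(BJ)/6-31G(d)//B3LYP-D3(BJ)/def2-SVP in the gas phase. The following two are a -36.8 kcal/mol reaction energy in electronic energy between the separate, relaxed molecules of the two sides at M06-2X/6-311+G(d,p)//B3LYP-D3(BJ)/def2-SVP in the gas phase and a -33.6 kcal/mol reaction energy in electronic energy between the separate, relaxed molecules of the two sides at M06-2X/def2-TZVP//B3LYP-D3(BJ)/def2-SVP in the gas phase. The list closes with a -38.4 kcal/mol reaction energy in electronic energy between the separate, relaxed molecules of the two sides at PBE0-D3(BJ)/def2-SVP//B3LYP-D3(BJ)/def2-SVP in the gas phase and a -31.9 kcal/mol reaction energy in electronic energy between the separate, relaxed molecules of the two sides at ωB97X-D/def2-TZVP//B3LYP-D3(BJ)/def2-SVP in the gas phase.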